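The bonds to be made and broken can be read from the reaction `[H]/N=[CH:3]/[C:8](=[O:6])[C:9](N)=O>>[O+:6]#[C-:8].[H]/N=[CH:3]/[C:9](N)=O`: C9-C3 forms, while C9-C8 and C8-C3 break. In the reactant, C8 is a carbonyl carbon that stands between two other carbon atoms, and O6 is its only other partner. On one side lies C3, which bears one hydrogen and a double bond to the imine nitrogen. On the other side lies C9, the carbon of the amide group, with its own oxygen and its amino nitrogen. Both carbon-carbon bonds of C8 are lost in this step. C8 leaves the chain with O6 and appears as `[C-:8]#[O+:6]`, where the carbon-oxygen bond is drawn triple, with a formal positive charge on O6 and a formal negative charge on C8. The two carbon atoms that flanked C8 are joined directly in `[H]/N=[CH:3]/[C:9](N)=O`, which keeps the imine end and the amide end of the reactant. Three carbon-carbon bonds are therefore involved, one forming and two breaking, and all three join the same three atoms, C3, C8 and C9.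

What the structures leave open can be put as questions. How high is the barrier for taking C8 out of the chain? Where on the path does the transition state lie? Of the three carbon-carbon bonds, which has moved furthest there? And do the bonds change together or one after the other?

Two conventions are needed for the answers. By bond order is meant the Wiberg bond order in the IAO basis. Barriers are counted from the minimum at the reactant end of the path; unless something else is named they are given in electronic energy, in the gas phase, at B3LYP-D3(BJ)/def2-SVP.

At the transition state, C3, C8 and C9 form a ring of three atoms, and C8-O6 lies outside that ring. The lengths and bond orders of the ring bonds are what to look at here: at 42% of the stretch of the path in which the bonds change the electronic energy at B3LYP-D3(BJ)/def2-SVP in the gas phase is 72.6 kcal/mol above the minimum at the reactant end of the path, with C9-C3 at 1.95 Å (bond order 0.38), C9-C8 at 1.49 Å (0.94), C8-C3 at 2.11 Å (0.31). The transition state comes at 42% of the stretch of the path in which the bonds change. The climb to this saddle point comes out as a barrier of 72.6 kcal/mol in electronic energy above the minimum at the reactant end of the path at B3LYP-D3(BJ)/def2-SVP in the gas phase, beside which the calculation places a barrier of 70.8 kcal/mol in electronic energy above the minimum at the reactant end of the path at ωB97M-V/def2-TZVP//B3LYP-D3(BJ)/def2-SVP in the gas phase.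

Now the ring bonds at this saddle point, compared pair by pair. C8-C3 is further along than C9-C3 at the transition state, and at the transition state, C9-C8 is less advanced than C9-C3. Judged by how far the bond changes have come, the transition state is early.

Next comes the sequence along the whole stretch. The path has a single stage. Along the path C8-C3 changes before C9-C8, and along the path C9-C3 changes before C9-C8. A place on the path can be given for each of the three bonds: C8-C3 is half changed at 30% of the stretch of the path in which the bonds change, C9-C3 is half changed at 48% of that stretch, and C9-C8 is half changed at 71% of that stretch.

The next view lies beyond the saddle point, with the same three bonds in focus and C8 as the atom to watch. At 73% of the stretch of the path in which the bonds change the electronic energy at B3LYP-D3(BJ)/def2-SVP in the gas phase is 49.0 kcal/mol above the minimum at the reactant end of the path, with C9-C3 at 1.64 Å (bond order 0.81), C9-C8 at 1.82 Å (0.39), C8-C3 at 2.34 Å (0.08). At 73% of that stretch the path is not yet at its end: the energy there lies 46.8 kcal/mol above the minimum at the product end of the path. The calculation gives a reaction energy in electronic energy between the minima at the two ends of the path at B3LYP-D3(BJ)/def2-SVP in the gas phase that comes to 2.2 kcal/mol. For steps of this kind the more reliable ωB97M-V/def2-TZVP puts the reaction energy about 7 kcal/mol lower than B3LYP-D3(BJ)/def2-SVP does, which would make it about -5 kcal/mol for this step. In electronic energy the step is therefore downhill, not uphill.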